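Question: how does the bicyclic compound `CC1=NC2(C(C)(C)N)OC12` turn into `Cc1coc(C(C)(C)N)n1`, where on the path does the transition state lie, and how high is the barrier?

Start from the structures as drawn, `CC(C)(N)[C:4]12O[CH:8]1[C:9](C)=[N:7]2>>CC(C)(N)[c:4]1o[cH:8][c:9](C)[n:7]1`. C4 carries the side chain, a carbon with two methyl groups and an amino group, and it is bonded to the ring oxygen, to N7 and to C8. C8 carries one hydrogen and is bonded to the same oxygen and to C9. C9 carries a methyl group and is drawn with a double bond to N7. The oxygen with its two carbon neighbours makes a three-membered ring. The nitrogen with its three carbon partners makes a four-membered ring. The two rings share one edge, C4-C8, and that bond breaks. With the shared edge gone, a single five-membered ring remains, made of the oxygen, three carbons and the nitrogen.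

What would one expect from the structures alone? The forecaster reasoned that the reactant is a small doubly tensioned bicycle and that the product should lie at much lower energy. It reasoned that the oxygen and the nitrogen next to the stretching bond could feed lone-pair density into it, so that the opening should cost less than in an all-carbon analogue. A remaining penalty from orbital symmetry was expected to keep the barrier from vanishing. The forecaster thought the saddle point should come early because the bond is already weakened and the product is so much lower. It expected one smooth passage with no intermediate, since opening and electron reorganisation were thought to be the same motion.

Now follow the path. Two conventions are needed: what follows is electronic energy at B3LYP-D3(BJ)/def2-SVP in the gas phase wherever nothing else is named, with each barrier counted from the minimum at the reactant end of the path, and by bond order is meant the Wiberg bond order in the IAO basis, by charge the IAO charge.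

Look at the shared edge near the start of the stretch. 2% into the stretch of the path in which the bonds change, the electronic energy at B3LYP-D3(BJ)/def2-SVP in the gas phase stands at 7.8 kcal/mol above the minimum at the reactant end of the path; C4-C8 is 1.47 Å long (bond order 0.91).

Where does the top of the path lie? In the calculation, the transition state comes at 84% of the stretch of the path in which the bonds change. On its position, the blind forecast that the transition state would be early does not hold: judged by how far the bond changes have come, the transition state is late.

The place to look at next is just beyond the top, again at the shared edge. 95% into the stretch of the path in which the bonds change, the electronic energy at B3LYP-D3(BJ)/def2-SVP in the gas phase stands at 24.0 kcal/mol above the minimum at the reactant end of the path; C4-C8 is 1.87 Å long (bond order 0.19).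

Does the path show one passage or several? The blind forecast that the path would run in one stage holds: along the path the bonds change in one stage.

That leaves the height. The climb along this path comes out as a 25.4 kcal/mol barrier in electronic energy above the minimum at the reactant end of the path at B3LYP-D3(BJ)/def2-SVP in the gas phase. A single-point energy on the same geometries gives a 26.6 kcal/mol barrier in electronic energy above the minimum at the reactant end of the path at ωB97M-V/def2-TZVP//B3LYP-D3(BJ)/def2-SVP in the gas phase. As for the height, the blind forecast of 18.0 kcal/mol for the barrier in electronic energy above the minimum at the reactant end of the path at B3LYP-D3(BJ)/def2-SVP in the gas phase was 7.4 kcal/mol too low.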